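Begin at the reactant end of the path, before any bond has started to change. The reaction as drawn is `[CH:9]#[N+:4][S-:1].C[C:6]#[CH:7]>>C[c:6]1[cH:9][n:4][s:1][cH:7]1`. As drawn, from left to right, this step is a 1,3-dipolar cycloaddition of a nitrile sulfide to an alkyne.

The nitrile sulfide `[CH:9]#[N+:4][S-:1]` is a chain of three heavy atoms. C9 stands at one end and carries one hydrogen. N4 stands in the middle, joined to C9 by a triple bond and bearing a formal positive charge. S1 stands at the other end, joined to N4 by a single bond and bearing a formal negative charge. That hydrogen on C9 is the one substituent of this partner, and neither N4 nor S1 carries any group.

The alkyne `C[C:6]#[CH:7]` is propyne. Its two reacting atoms are the ends of the triple bond C6-C7, and they differ as drawn: C6 carries a methyl group, while C7 carries one hydrogen. The methyl group therefore stands directly on one reacting atom and next to the other.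

The product `C[c:6]1[cH:9][n:4][s:1][cH:7]1` is a neutral five-membered ring. Read round, its atoms are C6, C9, N4, S1 and C7, and C7 closes back onto C6. The formal charges of the nitrile sulfide are gone from this drawing. The methyl group remains on C6, which is now a ring atom bonded to both C9 and C7. C9 and C7 each keep their hydrogen, and the nitrogen-sulfur bond of the chain remains as a bond of the ring.

Two bonds form between the partners. C9-C6 forms between the carbon end of the nitrile sulfide and the methyl-bearing carbon of the alkyne. S1-C7 forms between the sulfur end and the hydrogen-bearing carbon of the alkyne. No bond breaks in this step as drawn. C9-N4 and C6-C7 each remain between their atoms: each is a triple bond in the reactants and a ring bond in the product.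

A path joins these two ends, with the saddle point between them. How far have C9-C6 and S1-C7 come at that saddle point?

A bond's progress is the share made of its change in Wiberg bond order from end to end of the path; the energies, electronic, in the gas phase, at B3LYP-D3(BJ)/def2-SVP, count from the complex of the two partners. This step's barrier is 12.3 kcal/mol and its reaction energy -78.6 kcal/mol. At the saddle point C9-C6 measures 2.24 Å (bond order 0.25) and S1-C7 measures 2.86 Å (bond order 0.22). 19%: so far, on the mean, the two forming bonds have come at the saddle point; over 205 steps of the class, computed alike, the median is 18%, and the middle eight tenths run from 16% to 20%: this step lies at the upper edge of that span, within a point of its end. Of these steps the half with a reaction energy of -75.4 kcal/mol or under has its saddle points at a median of 17%, the other half at 19%: in this class the bonds have come less far at the saddle points of the more downhill steps; this step is of the more downhill half. Its class beside two others computed alike, in the order of their median reaction energies; each gives that median and the median of how far the bonds have come at the saddle points: this step's class, 205 steps: -75.4 kcal/mol, 18%; a [2+2] cycloaddition of a ketene with a carbonyl compound to a beta-lactone, 342 steps: -30.7 kcal/mol, 34%; a loss of dihydrogen from a cyclohexa-1,4-diene to an arene, 45 steps: -3.4 kcal/mol, 47%. Within 2 points of the median of this step's class: there lie eight of ten or more of its steps, and so much a next step of the class has to allow for; less far the more downhill that next step is.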